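Begin with me at the reactant end of the path, where every bond stands as drawn. Here is the whole step: `Cc1ccc([C:9]2=[C:2](Cl)[C@H:4]3CC[C@@H:1]2[C:5]3=[O:7])cc1>>Cc1ccc([C:9]2=[CH:1]CC[CH:4]=[C:2]2Cl)cc1.[C-:5]#[O+:7]`. The step drawn here, read from left to right, is a cheletropic loss of carbon monoxide from a cyclic ketone to a diene.

Take the structure on the left and read it slowly. You have a six-membered carbocycle with a one-carbon carbonyl bridge across it. That bridge is C5, with O7 as its oxygen, and it spans C1 and C4. Two methylene groups link C1 and C4 on the other side. The ring's double bond joins C9 and C2. What hangs on it? C2 carries the chlorine, and C9 carries the para-methylphenyl group.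

Now compare the right-hand side. The diene `Cc1ccc([C:9]2=[CH:1]CC[CH:4]=[C:2]2Cl)cc1` keeps the six-membered ring and has lost the bridge, and carbon monoxide stands apart from it. Which bonds does that demand? C4-C5 breaks, and C1-C5 breaks. C4-C2 rises to a double bond, C9-C1 rises to a double bond, and C2-C9 drops to a single bond. C5-O7 is a double bond on the left and a triple bond on the right.

That leaves you with three questions to carry along the path. Where does the transition state lie? Do C4-C5 and C1-C5 change together or one after the other? And how high is the barrier?

You need two conventions for the numbers. Unless something else is named, an energy here is an electronic energy at B3LYP-D3(BJ)/def2-SVP in the gas phase, and a barrier is counted from the minimum at the reactant end of the path. Also, the bond orders are of Wiberg's kind, in the IAO basis and the charges are IAO charges.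

Now walk up the path, and keep your eye on C5 and its two neighbours, C4 and C1. At 26% of the stretch of the path in which the bonds change the electronic energy at B3LYP-D3(BJ)/def2-SVP in the gas phase is 26.0 kcal/mol above the minimum at the reactant end of the path, with C4-C5 at 1.92 Å (bond order 0.65), C1-C5 at 1.77 Å (0.75).

Keep watching those same two contacts as you go on towards the top. Where is that top? The transition state comes at 50% of the stretch of the path in which the bonds change. Judged by how far the bond changes have come, the transition state is central.

How high is it? The calculation gives a 36.1 kcal/mol barrier in electronic energy above the minimum at the reactant end of the path at B3LYP-D3(BJ)/def2-SVP in the gas phase, and beside it stands a 38.6 kcal/mol barrier in electronic energy above the minimum at the reactant end of the path at ωB97M-V/def2-TZVP//B3LYP-D3(BJ)/def2-SVP in the gas phase.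

Now take the question of sequence. What does the path as a whole do? Along the path the bonds change in one stage. For the two bonds to C5, C4-C5 reaches half of its change at 42% of the stretch of the path in which the bonds change, and C1-C5 reaches half of its change at 47% of that stretch.

Go on to the far side of the saddle point and look at C5 once more. How far does it stand from C4 and C1 there? At 98% of the stretch of the path in which the bonds change the electronic energy at B3LYP-D3(BJ)/def2-SVP in the gas phase is 20.9 kcal/mol above the minimum at the reactant end of the path, with C4-C5 at 2.67 Å (bond order 0.05), C1-C5 at 2.60 Å (0.06). The point at 98% of that stretch is not the path's end: its energy stands 10.4 kcal/mol above the minimum at the product end of the path. The whole step carries a reaction energy in electronic energy between the minima at the two ends of the path at B3LYP-D3(BJ)/def2-SVP in the gas phase that comes to 10.5 kcal/mol.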